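Exam question: for the step `C/[N:5]=[N+:1](\C)[N-:9]C(=O)CC#N.CS[C:8]#[CH:7]>>CS[C:8]1=[CH:7][N:5](C)[N:1](C)[N:9]1C(=O)CC#N`, follow the path from the reactant end to the product end, and state where the transition state lies and how high the barrier is.

Answer: begin with the structures. One partner is `C/[N:5]=[N+:1](\C)[N-:9]C(=O)CC#N`, a chain of three nitrogen atoms. N5 carries a methyl group and is drawn with a double bond to N1. N1 carries the formal positive charge and a second methyl group. N9 carries the formal negative charge and an acyl group: its carbonyl carbon is joined to a methylene carbon, and that carbon bears the cyano group. The other partner is `CS[C:8]#[CH:7]`. C8 carries the sulfur atom, which in turn bears a methyl group, and C7 carries the one hydrogen atom; C7 and C8 are joined by a triple bond.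

Two bonds form in this step, N5-C7 and N9-C8. The new bonds join the two ends of the nitrogen chain to the two carbon atoms, so the chain and those carbon atoms make up a ring. The product as drawn, `CS[C:8]1=[CH:7][N:5](C)[N:1](C)[N:9]1C(=O)CC#N`, holds a five-membered ring. N5-N1 drops to a single bond. C7-C8, a triple bond in `[CH:7]#[C:8]SC`, is drawn as a double bond in `CS[C:8]1=[CH:7][N:5](C)[N:1](C)[N:9]1C(=O)CC#N`. The methyl groups stay on N5 and N1, the acyl group on N9, the sulfur atom on C8 and the hydrogen atom on C7.

As drawn, from left to right, this step is a 1,3-dipolar cycloaddition of an azimine to an alkyne.

The level is B3LYP-D3(BJ)/def2-SVP in the gas phase and the energies are given in electronic energy, unless something else is named; a barrier is counted from the complex of the two partners. By bond order is meant the Wiberg bond order in the IAO basis.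

The atom pairs to watch along the path are N5 with C7 and N9 with C8. 24% into the stretch of the path in which the bonds change, the electronic energy at B3LYP-D3(BJ)/def2-SVP in the gas phase stands at 13.2 kcal/mol above the complex of the two partners; N5-C7 is 2.25 Å long (bond order 0.19), N9-C8 is 2.51 Å long (0.11).

Where does the transition state lie? The transition state lies at 41% of the stretch of the path in which the bonds change.

How high is the barrier? The calculation gives a 15.4 kcal/mol barrier in electronic energy above the complex of the two partners at B3LYP-D3(BJ)/def2-SVP in the gas phase. Beside it stands a 19.4 kcal/mol barrier in electronic energy above the complex of the two partners at ωB97M-V/def2-TZVP//B3LYP-D3(BJ)/def2-SVP in the gas phase.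

How far have the two forming bonds come at the transition state? The two forming bonds have made 30% of their change in bond order at the transition state, on average: by that measure (under 40% early, over 60% late) it is early; where it lies on the way, in per cent of the stretch, is another measure. The path runs in one stage.

Now back to N5 with C7 and N9 with C8. 100% into the stretch of the path in which the bonds change, the electronic energy at B3LYP-D3(BJ)/def2-SVP in the gas phase stands at 27.6 kcal/mol below the complex of the two partners; N5-C7 is 1.41 Å long (bond order 1.11), N9-C8 is 1.61 Å long (0.87).

At 100% of that stretch the path is not yet at its end: the energy there lies 22.8 kcal/mol above the minimum at the product end of the path. The calculation finds a reaction energy of -50.4 kcal/mol in electronic energy between the minima at the two ends of the path at B3LYP-D3(BJ)/def2-SVP in the gas phase.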